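`N#CC[N:2]=[N+:3]=[N-:5].c1coc(C[C:4]#[CH:9])n1>>N#CC[n:2]1[n:3][n:5][cH:9][c:4]1Cc1ncco1`

`C[Si](C)(C)[N:2]=[N+:3]=[N-:5].c1coc(C[C:4]#[CH:9])n1>>C[Si](C)(C)[n:2]1[n:3][n:5][cH:9][c:4]1Cc1ncco1`

As drawn, from left to right, either reaction is a 1,3-dipolar cycloaddition of an azide to an alkyne.

What stays the same in both: the alkyne partner and the three azide nitrogens. The alkyne is an oxazole, a five-membered ring with one oxygen and one nitrogen, and the ring carbon between those two heteroatoms holds a methylene that leads to C4. C4 is triple-bonded to C9, and C9 is the terminal carbon with its hydrogen. The azide is a chain of N2, N3 and N5, drawn with a plus charge on N3 and a minus charge on N5. Two bonds form, N2-C4 and N5-C9, and the drawing shows no bond breaking. N2 and N5 are the two ends of the azide chain, and C4 and C9 are the two alkyne carbons. The one changed group sits directly on N2, an atom that gains a bond. In the cyanomethyl member it is a methylene carrying a cyano group, so N2 is attached to carbon. In the trimethylsilyl member it is a silicon atom carrying three methyl groups, so N2 is attached to silicon. Each product is a triazole, a five-membered ring running N2, N3, N5, C9, C4. N2 keeps the varied group, C4 next to it holds the methylene and the oxazole, and C9 keeps its hydrogen.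

No structure is optimised anew for either level: the geometries are those of B3LYP-D3(BJ)/def2-SVP; every barrier below is an electronic energy in the gas phase; two barriers that lie 1.0 kcal/mol or less apart count as too close to call; a barrier means, for both members, the height above the separated molecules.

At B3LYP-D3(BJ)/def2-SVP one finds a barrier of 8.1 kcal/mol for the cyanomethyl member and of 12.6 kcal/mol for the trimethylsilyl member; the gap is 4.5 kcal/mol, and the lower barrier is the cyanomethyl member's.

At B3LYP-D3(BJ)/def2-TZVP the calculation gives 13.2 kcal/mol for the cyanomethyl member and 17.8 kcal/mol for the trimethylsilyl member; between the two lies a gap of 4.6 kcal/mol, the cyanomethyl member being the lower.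

Set against B3LYP-D3(BJ)/def2-SVP, B3LYP-D3(BJ)/def2-TZVP moves the cyanomethyl member's barrier by +5.1 kcal/mol and the trimethylsilyl member's by +5.2 kcal/mol: the gap (the trimethylsilyl member's barrier less the cyanomethyl member's) goes from +4.5 kcal/mol to +4.6 kcal/mol and so moves by 0.1 kcal/mol.

Taking the counted pairs of the class together, 697 pairs of 504 reactions, 3.9 kcal/mol is the median size of a barrier's move and 0.3 kcal/mol that of a gap's; eight of ten gaps move by 0.7 kcal/mol or less; 370 of the pairs have a gap that is called at B3LYP-D3(BJ)/def2-SVP: at B3LYP-D3(BJ)/def2-TZVP the order is kept in 296 of these, turned round in 1 and too close to call in 73; this pair is one of those counted.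

Where a further pair of the class comes in, the gap at B3LYP-D3(BJ)/def2-SVP carries over to B3LYP-D3(BJ)/def2-TZVP as it is, within 0.7 kcal/mol in eight cases of ten; a single barrier is another matter: its median move, 3.9 kcal/mol, is at least twice the gap's, 0.3 kcal/mol; these numbers are on the change of level alone, not on how true either level is.

The gap of this pair moves by 0.1 kcal/mol, which lies within the 0.7 kcal/mol that covers eight cases of ten; the cyanomethyl member has the lower barrier at B3LYP-D3(BJ)/def2-SVP and at B3LYP-D3(BJ)/def2-TZVP alike: the order holds.

How often such an estimate holds was counted on some computed cases of the class; for further cases it may hold less often.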